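What can be trusted before any energy is on the table? Only the drawing, so start there: `CC[C:3]([CH:6]=[CH2:8])=[CH2:5].CC/[CH:2]=[N:1]/C>>CC[C:3]1=[CH:6][CH2:8][N:1](C)[C@H:2](CC)[CH2:5]1`. In the diene an ethyl group sits on C3, right next to the methylene end C5, while C6, next to the other methylene end C8, carries hydrogen alone. Across from them, C2 bears an ethyl group and a hydrogen, and N1 bears a methyl group. Each of the two atoms of the carbon-nitrogen double bond thus has a substituent of its own. As drawn, from left to right, this step is a hetero-Diels-Alder reaction of a diene with a heterodienophile.

The drawing also fixes the bookkeeping. C5-C2 forms and C8-N1 forms: two bonds form, and a six-membered ring closes. C5-C3, C6-C8 and C2-N1 each drop to a single bond, and C3-C6 rises to a double bond.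

The drawing stops there, and several things remain open. How high is the barrier? Does that figure survive a change of level? Does it survive a change of medium? Where does the step end?

A barrier needs its terms fixed before it can be quoted. Here, unless the sentence names something else, read every energy as electronic energy at ωB97M-V/def2-TZVP on geometries from B3LYP-D3(BJ)/def2-SVP in the gas phase and every barrier as measured from the separated molecules. On those terms the step has a 24.8 kcal/mol barrier above the separated molecules, in electronic energy at ωB97M-V/def2-TZVP//B3LYP-D3(BJ)/def2-SVP in the gas phase.

Is that the barrier, or one barrier among several? The test is to hold the structures still and change the level alone: keeping the structures of the saddle point and of the minima on both sides as B3LYP-D3(BJ)/def2-SVP gave them, the barrier in electronic energy above the separated molecules in the gas phase is 19.1 kcal/mol at B3LYP-D3(BJ)/def2-SVP, 18.6 kcal/mol at B3LYP-D3(BJ)/6-31G(d), 17.2 kcal/mol at PBE0-D3(BJ)/def2-SVP and 24.8 kcal/mol at ωB97M-V/def2-TZVP. Each figure then has to be put beside the one from the level that supplied the geometries. Taking the comparisons one at a time, set against B3LYP-D3(BJ)/def2-SVP, B3LYP-D3(BJ)/6-31G(d)//B3LYP-D3(BJ)/def2-SVP moves the barrier, counted from the separated molecules, by 0.5 kcal/mol: the two values count as about the same; both barriers are in electronic energy in the gas phase. Next, the other comparison: set against B3LYP-D3(BJ)/def2-SVP, PBE0-D3(BJ)/def2-SVP//B3LYP-D3(BJ)/def2-SVP lowers the barrier, counted from the separated molecules, by 1.9 kcal/mol; both barriers are in electronic energy in the gas phase.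

One assumption is still untested, the gas phase itself. What does a continuum medium do to the barrier? Four calculations ask this, in two pairs. In one pair, going from the gas phase to a conductor-like polarizable continuum model of acetonitrile at B3LYP-D3(BJ)/def2-SVP, in electronic energy, raises the barrier, counted from the separated molecules, by 1.7 kcal/mol, and going from the gas phase to the SMD (solvation model based on density) continuum model of acetonitrile at B3LYP-D3(BJ)/def2-SVP, in electronic energy, raises the barrier, counted from the separated molecules, by 1.2 kcal/mol. In the other pair, going from the gas phase to a conductor-like polarizable continuum model of toluene at B3LYP-D3(BJ)/def2-SVP, in electronic energy, moves the barrier, counted from the separated molecules, by 0.9 kcal/mol: the two values count as about the same, and going from the gas phase to the SMD (solvation model based on density) continuum model of toluene at B3LYP-D3(BJ)/def2-SVP, in electronic energy, moves the barrier, counted from the separated molecules, by 0.8 kcal/mol: the two values count as about the same.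

That leaves the last question, where the step leads once the ring is closed. The calculation finds a reaction energy of -27.0 kcal/mol between the minima at the two ends of the path, in electronic energy at B3LYP-D3(BJ)/def2-SVP in the gas phase. It also returns a reaction energy of -27.7 kcal/mol between the minima at the two ends of the path, in electronic energy at ωB97M-V/def2-TZVP//B3LYP-D3(BJ)/def2-SVP in the gas phase.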